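`Fc1ccc([C:1]2=[C:8](C(F)(F)F)[CH2:4][N:7]=[N:5][CH2:3]2)cc1`

A: The aryl ring with its fluorine sits on C1 and the trifluoromethyl group sits on C8 in `Fc1ccc([C:1]2=[C:8](C(F)(F)F)[CH2:4][N:7]=[N:5][CH2:3]2)cc1>>Fc1ccc([C:1]([C:8](C(F)(F)F)=[CH2:4])=[CH2:3])cc1.[N:7]#[N:5]`. C1 and C8 share the ring double bond. Next to them stand the methylene carbons C3 and C4, and each of these carries one nitrogen: N5 on C3, N7 on C4. N5 and N7 share a double bond.

B: Which bonds have to go?

A: C3-N5 and C4-N7 break. C1-C3 and C4-C8 rise to double bonds, and C8-C1 drops to a single bond.

As drawn, from left to right, this step is a retro-Diels-Alder loss of dinitrogen from a 3,6-dihydropyridazine to a diene.

B: What would one expect from these structures alone?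

A: The forecaster reasoned that the new nitrogen triple bond would make the step very exothermic, and that this would push the transition state toward the reactant side. It expected an early transition state. It also expected a single concerted stage with both bonds lengthening in one motion. The forecaster argued that stretching C3-N5 would put radical-like character on the C3 side, and, mistakenly, that the aryl ring on C1 could delocalize it: C1 is the middle carbon of that allyl unit, so the radical would spread to C8 and not into the aryl ring. It expected the trifluoromethyl group on C8 to give no such help to the C4 side, so by that reasoning C3-N5 should change before C4-N7. The forecaster judged the barrier from the gentle heating at which it thought such rings should lose dinitrogen, probably a mistake, as they usually lose it even below room temperature.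

B: Then let us turn to the calculation.

A: Unless something else is named, an energy here is an electronic energy at B3LYP-D3(BJ)/def2-SVP in the gas phase, and a barrier is counted from the minimum at the reactant end of the path. Bond orders are Wiberg bond orders in the IAO basis.

B: Look at C3-N5 and C4-N7 on the climb: how long are they?

A: 4% into the stretch of the path in which the bonds change, the electronic energy at B3LYP-D3(BJ)/def2-SVP in the gas phase stands at 3.9 kcal/mol above the minimum at the reactant end of the path; C4-N7 is 1.60 Å long (bond order 0.87), C3-N5 is 1.59 Å long (0.87).

B: Where does the transition state lie?

A: The transition state comes at 29% of the stretch of the path in which the bonds change. The blind forecast that the transition state would be early does not hold: judged by how far the bond changes have come, the transition state is central.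

B: How high is that saddle?

A: The calculation gives a 10.9 kcal/mol barrier in electronic energy above the minimum at the reactant end of the path at B3LYP-D3(BJ)/def2-SVP in the gas phase. Beside it stands a 13.2 kcal/mol barrier in electronic energy above the minimum at the reactant end of the path at ωB97M-V/def2-TZVP//B3LYP-D3(BJ)/def2-SVP in the gas phase. The blind forecast of 30.0 kcal/mol for the barrier in electronic energy above the minimum at the reactant end of the path at B3LYP-D3(BJ)/def2-SVP in the gas phase came out 19.1 kcal/mol too high.

B: Do C3-N5 and C4-N7 change together or one after the other?

A: The blind forecast that C3-N5 would change before C4-N7 along the path does not hold: along the path C3-N5 and C4-N7 change together. C3-N5 and C4-N7 are about equally far along at the transition state. C4-N7 is half changed at 35% of the stretch of the path in which the bonds change, and C3-N5 is half changed at 35% of that stretch.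

B: And the shape of the path as a whole?

A: The blind forecast that the path would run in one stage holds: the path runs in one stage.

B: What about C3-N5 and C4-N7 near the close of that stretch?

A: 97% into the stretch of the path in which the bonds change, the electronic energy at B3LYP-D3(BJ)/def2-SVP in the gas phase stands at 18.4 kcal/mol below the minimum at the reactant end of the path; C4-N7 is 2.50 Å long (bond order 0.05), C3-N5 is 2.51 Å long (0.05). The point at 97% of that stretch is not the path's end: its energy stands 12.8 kcal/mol above the minimum at the product end of the path. Over the whole path the calculation finds a -31.2 kcal/mol reaction energy in electronic energy between the minima at the two ends of the path at B3LYP-D3(BJ)/def2-SVP in the gas phase. On the same geometries the more reliable ωB97M-V/def2-TZVP gives this step a reaction energy of -36.9 kcal/mol.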